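`N#C[C:5]1=[C:1](C#N)[C@H:7]2[CH2:6][CH2:10][C@@H:11]1[CH:4]=[C:2]2c1ccc(Cl)cc1`

Cyano groups on C5 and C1 and a para-chlorophenyl group on C2 are the substituents at the reacting atoms of the step drawn as `N#C[C:5]1=[C:1](C#N)[C@H:7]2[CH2:6][CH2:10][C@@H:11]1[CH:4]=[C:2]2c1ccc(Cl)cc1>>N#C[c:5]1[c:1](C#N)[cH:7][c:2](-c2ccc(Cl)cc2)[cH:4][cH:11]1.[CH2:6]=[CH2:10]`. The step drawn here, read from left to right, is a retro-Diels-Alder loss of an alkene from a bicyclooctadiene to an arene. The reactant `N#C[C:1]1=[C:5](C#N)[C@H:11]2[CH:4]=[C:2](c3ccc(Cl)cc3)[C@@H:7]1[CH2:6][CH2:10]2` has C7 and C11 as its two bridgehead carbons, each bearing one hydrogen, and three bridges of two carbons join them. One bridge runs through C1 and C5, which are joined by a double bond and each carry a cyano group; C1 is bonded to C7, and C5 to C11. A second bridge runs through C2 and C4, also joined by a double bond: C2 is bonded to C7 and bears the para-chlorophenyl group, while C4 is bonded to C11 and bears one hydrogen. The third bridge is saturated and consists of the methylene carbons C6 and C10, with C6 bonded to C7 and C10 bonded to C11. The two bridges with double bonds and the bridgehead carbons make up a six-membered ring of C5, C1, C7, C2, C4 and C11. Two bonds break, C7-C6 and C11-C10, and these cut the saturated bridge away from the bridgehead carbons. C10-C6 rises to a double bond, and the two methylene carbons leave as ethene, `C=C`. In the six-membered ring, C7-C1, C7-C2, C5-C11 and C11-C4 gain double-bond character, while C1-C5 and C4-C2, drawn double in the reactant, become bonds of the arene. What is new in the product `N#Cc1ccc(-c2ccc(Cl)cc2)cc1C#N` is its benzene ring, which carries the two cyano groups on adjacent carbons and the para-chlorophenyl group. On geometries from B3LYP-D3(BJ)/def2-SVP throughout: electronic energies in the gas phase, with barriers from the reactant at its lowest located minimum. Between B3LYP/def2-SVP and B3LYP-D3(BJ)/def2-SVP this step's barrier moves by -1.4 kcal/mol: from 32.3 kcal/mol to 30.9 kcal/mol. Over 78 steps of the class, computed alike, that change has a median of -1.0 kcal/mol; its middle eight tenths run from -1.5 kcal/mol to -0.8 kcal/mol: this step lies inside that span. The barrier at B3LYP/def2-SVP with the class's median added came within 0.5 kcal/mol of the barrier at B3LYP-D3(BJ)/def2-SVP in eight of ten or more of these steps: allow for as much on a next step of the class. For this step too the sum came within the allowance: 31.3 kcal/mol, 0.4 kcal/mol from its barrier at B3LYP-D3(BJ)/def2-SVP.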